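`C#C/[C:1](=[N:4]/[OH:8])[CH3:5]`

Student: What does it do to the barrier of this dihydrogen extrusion if the group on C1 is changed from ethynyl to oxiran-2-yl?

Tutor: Start with the structures as drawn. The ethynyl member is `C#C/[C:1](=[N:4]/[OH:8])[CH3:5]`, and the oxiran-2-yl member is `C1O[C@H]1/[C:1](=[N:4]/[OH:8])[CH3:5]`. In each, C1 carries three things: the methyl carbon C5, the oxime nitrogen N4, and the group that varies. N4 carries O8, and O8 carries H8. The whole step for the ethynyl member is `C#C/[C:1](=[N:4]/[OH:8])[CH3:5]>>C#C[C:1]([N:4]=[O:8])=[CH2:5].[H][H]`. The bond H5-H8 forms, C5-H5 breaks and O8-H8 breaks. The six atoms H5, C5, C1, N4, O8 and H8 make up the ring of the transition state. As drawn, C5-C1 rises to a double bond, C1-N4 drops to a single bond, and N4-O8 rises to a double bond. The varied group therefore sits on a ring atom, C1, which keeps all its neighbours. C1 stands next to C5, an atom that gives up a hydrogen.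

What would one expect from that alone? A forecaster who saw only the structures reasoned that the ethynyl group would join a conjugated array running through the new carbon-carbon double bond to the nitroso group. It expected this delocalisation to be felt already at the saddle point. The forecaster judged that the oxiranyl group would behave essentially like an alkyl substituent. It therefore expected the ethynyl member to have the lower barrier.

Now we need energies, and a convention for them: energies are given in electronic energy at ωB97M-V/def2-TZVP//B3LYP-D3(BJ)/def2-SVP in the gas phase, unless something else is named, and a barrier is counted from the minimum at the reactant end of the path. On the barriers, the barrier in electronic energy above the minimum at the reactant end of the path at ωB97M-V/def2-TZVP//B3LYP-D3(BJ)/def2-SVP in the gas phase of the oxiran-2-yl member and that of the ethynyl member lie 0.4 kcal/mol apart, which counts as about the same.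

Next look at each transition state. A word on the measures comes here: the bond orders are of Wiberg's kind, in the IAO basis and the charges are IAO charges, at B3LYP-D3(BJ)/def2-SVP. The group stands on C1, the neighbour of C5. C5-H5 is the bond to ask about, set against O8-H8 across the ring. The calculation finds that at the transition state of the ethynyl member, C5-H5 and O8-H8 are about equally far along. Likewise, at the transition state of the oxiran-2-yl member, C5-H5 and O8-H8 are about equally far along. As for the place of the saddle point on the path, the transition state is late in both members. Setting the two side by side, the calculation finds that the two members are about the same in the mean share of their change in bond order that the three forming and breaking bonds have made, the charge on H5, the charge on C5, the charge on O8, the charge on H8 and the synchronicity, all at the transition state. Where does the step end? The calculation gives that the reaction energy in electronic energy between the minima at the two ends of the path at ωB97M-V/def2-TZVP//B3LYP-D3(BJ)/def2-SVP in the gas phase for the ethynyl member, 49.4 kcal/mol, and that for the oxiran-2-yl member, 49.4 kcal/mol, are about the same.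

The geometries have a level of their own, and the climb can be taken there too. For the one reaction the calculation gives a 66.7 kcal/mol barrier in electronic energy above the minimum at the reactant end of the path at B3LYP-D3(BJ)/def2-SVP in the gas phase for the ethynyl member. For the other it gives a 66.3 kcal/mol barrier in electronic energy above the minimum at the reactant end of the path at B3LYP-D3(BJ)/def2-SVP in the gas phase for the oxiran-2-yl member.

On the question of the two barriers: the blind forecast that the ethynyl member would have the lower barrier does not hold: the barrier in electronic energy above the minimum at the reactant end of the path at ωB97M-V/def2-TZVP//B3LYP-D3(BJ)/def2-SVP in the gas phase for the ethynyl member, 73.3 kcal/mol, and that for the oxiran-2-yl member, 73.7 kcal/mol, are about the same.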